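Notes to self on the allyl shift in `CC(C)[C:1]([N:6](C)[CH2:3][CH:4]=[CH2:5])=[CH2:9]`. Start with what is drawn. N6 carries three carbon groups: a methyl group, the allyl chain through C3, and the vinylic carbon C1. C1 also bears an isopropyl group and is doubly bonded to the methylene end C9. The allyl chain runs from C3 through C4 to the terminal methylene C5, with the double bond between C4 and C5. In the product `CC(C)/[C:1](=[N:6]/C)[CH2:9][CH2:5][CH:4]=[CH2:3]` the chain is attached the other way round.

Bond bookkeeping from the two drawings. C9-C5 forms. N6-C3 breaks. C1-N6 rises to a double bond, and C3-C4 rises to a double bond too. C9-C1 drops to a single bond, and C4-C5 drops to a single bond. The reacting atoms C9, C1, N6, C3, C4 and C5 make a ring of six atoms at the transition state, and the shape on this path is the boat.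

What would one say from the structures alone? The forecaster reasoned that the lone pair on nitrogen feeds into the neighbouring double bond and makes C9 nucleophilic. It therefore expected C9-C5 to start changing ahead of N6-C3, with the release of the allyl group expected to trail. The forecaster judged the overall change to be strongly downhill, and it expected an early transition state for that reason. For the height, the forecaster thought that the boat should cost something relative to the chair, while the pushing nitrogen should keep the barrier down. The forecaster pictured a single pass over one transition state, and it expected no intermediate on the way.

Now the computed path, conventions up front: barriers are counted from the minimum at the reactant end of the path; unless something else is named they are given in electronic energy, in the gas phase, at B3LYP-D3(BJ)/def2-SVP. On vocabulary, by bond order is meant the Wiberg bond order in the IAO basis, by charge the IAO charge.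

Look at the two sigma bonds near the reactant end of the path: 3% into the stretch of the path in which the bonds change, the electronic energy at B3LYP-D3(BJ)/def2-SVP in the gas phase stands at 20.1 kcal/mol above the minimum at the reactant end of the path; C9-C5 is 2.76 Å long (bond order 0.03), N6-C3 is 1.58 Å long (0.91).

Next place to look is the top of the profile, again at the same pair of bonds: 49% into that stretch the energy stands at 41.0 kcal/mol; C9-C5 is 2.34 Å long (bond order 0.35), N6-C3 is 2.16 Å long (0.37).

Where does the top sit on the path? The transition state comes at 48% of the stretch of the path in which the bonds change. The blind forecast that the transition state would be early does not hold: judged by how far the bond changes have come, the transition state is central.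

Which of the two bonds moves ahead? N6-C3 is half changed at 40% of the stretch of the path in which the bonds change, whereas C9-C5 is half changed at 59% of that stretch. On the sequence, the blind forecast that C9-C5 would change before N6-C3 along the path does not hold: along the path C9-C5 lags behind N6-C3.

Number of stages: the forecast that the path would run in one stage holds: the path runs in one stage.

How high is the climb? The path's own profile has a barrier of 41.0 kcal/mol in electronic energy above the minimum at the reactant end of the path at B3LYP-D3(BJ)/def2-SVP in the gas phase. A single point on the same geometries comes out as a barrier of 46.3 kcal/mol in electronic energy above the minimum at the reactant end of the path at ωB97M-V/def2-TZVP//B3LYP-D3(BJ)/def2-SVP in the gas phase. As for the height, the blind forecast of 31.0 kcal/mol for the barrier in electronic energy above the minimum at the reactant end of the path at B3LYP-D3(BJ)/def2-SVP in the gas phase was 10.0 kcal/mol too low.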